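Which bonds have to be made and broken in `CO[C@@H:5]1[C:8](=O)[CH:7]=[C:6]1c1ccc(C#N)cc1>>CO/[CH:5]=[C:6](\c1ccc(C#N)cc1)[CH:7]=[C:8]=O`? C8-C5 breaks, and no new link between atoms forms. What else changes in the drawing? C8-C7 rises to a double bond, C6-C5 rises to a double bond, and C7-C6 drops to a single bond. Now read the left side with me: C5, C6, C7 and C8 make a four-membered ring, C5 carries the methoxy group, C6 carries the benzene ring with its cyano group, and C8 carries the carbonyl oxygen. On the right side the ring is open, and the chain ends at C8 in the ketene unit. The step drawn here, read from left to right, is an electrocyclic ring opening of a cyclobutenone to a vinylketene.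

The saddle point and the minima on both sides were optimised at B3LYP-D3(BJ)/def2-SVP, and each other level you meet today is a single point on those geometries. What is open for you at this point? How high is the barrier, what does each single point give for it, and how far does each of those numbers lie from the geometry's own level? The level is B3LYP-D3(BJ)/def2-SVP in the gas phase and the energies are given in electronic energy, unless something else is named; a barrier is counted from the reactant at its lowest located minimum.

So how high is the pass? The step has to cross a 21.4 kcal/mol barrier above the reactant at its lowest located minimum, in electronic energy at B3LYP-D3(BJ)/def2-SVP in the gas phase. Now take the single points, one after another. The calculation gives a 22.2 kcal/mol barrier above the reactant at its lowest located minimum, in electronic energy at B3LYP/6-31G(d)//B3LYP-D3(BJ)/def2-SVP in the gas phase. Next stands a 24.6 kcal/mol barrier above the reactant at its lowest located minimum, in electronic energy at M06-2X/6-311+G(d,p)//B3LYP-D3(BJ)/def2-SVP in the gas phase. Then you meet a 25.7 kcal/mol barrier above the reactant at its lowest located minimum, in electronic energy at ωB97X-D/6-311+G(d,p)//B3LYP-D3(BJ)/def2-SVP in the gas phase. The last single point brings a 25.1 kcal/mol barrier above the reactant at its lowest located minimum, in electronic energy at ωB97X-D/def2-TZVP//B3LYP-D3(BJ)/def2-SVP in the gas phase.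

Now turn to the two ends of the path. How do the two minima stand against each other? For the optimised structures you have a -2.4 kcal/mol reaction energy between the reactant and the product, each at its lowest located minimum, in electronic energy at B3LYP-D3(BJ)/def2-SVP in the gas phase. The single points, in the order you just heard, bring a -0.2 kcal/mol reaction energy between the reactant and the product, each at its lowest located minimum, in electronic energy at B3LYP/6-31G(d)//B3LYP-D3(BJ)/def2-SVP in the gas phase. Next stands a -1.5 kcal/mol reaction energy between the reactant and the product, each at its lowest located minimum, in electronic energy at M06-2X/6-311+G(d,p)//B3LYP-D3(BJ)/def2-SVP in the gas phase. Then you meet a 1.1 kcal/mol reaction energy between the reactant and the product, each at its lowest located minimum, in electronic energy at ωB97X-D/6-311+G(d,p)//B3LYP-D3(BJ)/def2-SVP in the gas phase. The last one is a 0.2 kcal/mol reaction energy between the reactant and the product, each at its lowest located minimum, in electronic energy at ωB97X-D/def2-TZVP//B3LYP-D3(BJ)/def2-SVP in the gas phase.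

Back to the barrier, then. How far does each single point lie from the geometry's own level? Take them in the same order once more, and write each one down as you go. Going from B3LYP-D3(BJ)/def2-SVP to B3LYP/6-31G(d)//B3LYP-D3(BJ)/def2-SVP, in electronic energy in the gas phase, moves the barrier, counted from the reactant at its lowest located minimum, by 0.8 kcal/mol, which counts as about the same. Next, going from B3LYP-D3(BJ)/def2-SVP to M06-2X/6-311+G(d,p)//B3LYP-D3(BJ)/def2-SVP, in electronic energy in the gas phase, raises the barrier, counted from the reactant at its lowest located minimum, by 3.2 kcal/mol. Then, going from B3LYP-D3(BJ)/def2-SVP to ωB97X-D/6-311+G(d,p)//B3LYP-D3(BJ)/def2-SVP, in electronic energy in the gas phase, raises the barrier, counted from the reactant at its lowest located minimum, by 4.3 kcal/mol. Finally, going from B3LYP-D3(BJ)/def2-SVP to ωB97X-D/def2-TZVP//B3LYP-D3(BJ)/def2-SVP, in electronic energy in the gas phase, raises the barrier, counted from the reactant at its lowest located minimum, by 3.7 kcal/mol.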